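`[CH2:2]=[N+:7]=[N-:4].CC[C:1]#[C:3]C(=O)OC`

Before trusting any arrow drawn for this reaction, list what has to happen. Two bonds have to be made: C2-C1 forms and N4-C3 forms. No bond is broken outright. In the drawn structures C1-C3 drops to a double bond and C2-N7 drops to a single bond. The whole change is `[CH2:2]=[N+:7]=[N-:4].CC[C:1]#[C:3]C(=O)OC>>CC[C:1]1=[C:3](C(=O)OC)[N:4]=[N:7][CH2:2]1`.

Now the partners. The first, `[CH2:2]=[N+:7]=[N-:4]`, is a chain of three atoms: the methylene carbon C2, the central nitrogen N7 with a formal positive charge, and the terminal nitrogen N4 with a formal negative charge. The second, `CC[C:1]#[C:3]C(=O)OC`, is an alkyne in which C1 bears the ethyl group and C3 bears the methyl ester group. The product `CC[C:1]1=[C:3](C(=O)OC)[N:4]=[N:7][CH2:2]1` is a ring of five atoms. In it C2 is joined to the carbon with the ethyl group and N4 to the carbon with the ester group.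

The drawings tell which atoms end up bonded, and that is all they tell. Three things have to be known. Do the two new bonds appear side by side, or one and then the other? Where on the path does the energy top out? And how high is that top?

A question about bond making needs a yardstick, and a question about height needs a zero. For the yardstick, by bond order is meant the Wiberg bond order in the IAO basis, by charge the IAO charge. For the zero, what follows is electronic energy at B3LYP-D3(BJ)/def2-SVP in the gas phase wherever nothing else is named, with each barrier counted from the complex of the two partners.

Start near the reactant end of the path and look at the two gaps that have to close, from the methylene carbon to the ethyl-bearing carbon and from the terminal nitrogen to the ester-bearing carbon. In the calculation, at 25% of the stretch of the path in which the bonds change the electronic energy at B3LYP-D3(BJ)/def2-SVP in the gas phase is 15.3 kcal/mol above the complex of the two partners, with C2-C1 at 2.24 Å (bond order 0.27), N4-C3 at 2.54 Å (0.14).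

How much further is it to the top? According to the computed path, the transition state lies at 30% of the stretch of the path in which the bonds change. The height of that summit comes out as a 15.7 kcal/mol barrier in electronic energy above the complex of the two partners at B3LYP-D3(BJ)/def2-SVP in the gas phase. A sceptic asks whether a second method on the same geometry gives another figure, and a single-point energy yields a 17.1 kcal/mol barrier in electronic energy above the complex of the two partners at ωB97M-V/def2-TZVP//B3LYP-D3(BJ)/def2-SVP in the gas phase.

Next, the sequence of the two new bonds, judged over the whole path and not at one point alone. Here along the path C2-C1 changes before N4-C3.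

What remains to be checked is the product end. Are both gaps closed there, and where does the energy stand against the starting complex? On the far side of the summit, at 99% of the stretch of the path in which the bonds change the electronic energy at B3LYP-D3(BJ)/def2-SVP in the gas phase is 32.2 kcal/mol below the complex of the two partners, with C2-C1 at 1.52 Å (bond order 1.00), N4-C3 at 1.53 Å (1.00).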